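On first seeing the structures, the forecaster thought of a four-centre exchange of sigma bonds. The reactants are methanol, `C[OH:4]`, and the imine `[H]/N=[C:1](/C)[C:6](=C)N=C`. The products are `C=N[CH:6]=C` and `[H]/N=[C:1](/C)[O:4]C`. Reading the labels off the drawings: C6-H4 forms and C1-O4 forms, while O4-H4 breaks and C1-C6 breaks. The four reacting atoms C1, O4, H4 and C6 make a ring of four atoms at the transition state.

Notes on the forecast. The forecaster reasoned that breaking a bond between two trigonal carbons through so small a ring should be costly. It reasoned that nothing is on hand to relay the proton, so the barrier should be high. Two things were expected to soften it. The forecaster pictured C1 as an electrophilic imine carbon that O4 could attack. It thought that C6 would take on the character of a vinyl anion as it departs, and that the neighbouring nitrogen should steady this only weakly. On geometry, the forecaster expected C1-C6 to be considerably stretched. It reasoned that so basic a carbon would pull on H4 as soon as the carbon-carbon bond loosens, so the proton should be caught in flight between O4 and C6. The forecaster judged that a stretched carbon-carbon bond and a proton near the middle of its transfer should mean a central transition state.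

The saddle point and the energies are the RGD1 data set's: electronic energies at B3LYP-D3/TZVP in the gas phase, each side as the set optimised it, each molecule on its own. The set assigned the saddle point to this reaction with a trained classifier and reports no path followed from it at a DFT level. Bond orders (Wiberg, IAO basis) and IAO charges are ours, at B3LYP-D3(BJ)/def2-SVP on the set's geometries.

Now the geometry, bond by bond. For the breaking carbon-carbon bond the optimised saddle point has a C1-C6 distance of 2.29 Å at the transition state. On that length: the forecast of 2.00 Å for C1-C6 is 0.29 Å shorter than the calculated value. The proton comes next, and the same structure shows an O4-H4 distance of 1.13 Å. The forecast of 1.20 Å for O4-H4 is 0.07 Å longer than the calculated value and counts as a hit. For my own reference, the two forming bonds appear with a C6-H4 distance of 1.50 Å and a C1-O4 distance of 1.86 Å.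

Bond orders say how much of each bond is there. Among the breaking pair, the bond order of C1-C6 at the transition state, 0.24, is smaller than that of O4-H4, 0.50. Among the forming pair, the bond order of C1-O4 at the transition state, 0.43, is larger than that of C6-H4, 0.32. Expressed as shares of each bond's change: C1-C6 stands at 76% of its change in bond order at the transition state, and O4-H4 stands at 43% of its change in bond order. For the new bonds, C1-O4 stands at 42% of its change in bond order, and C6-H4 stands at 34% of its change in bond order. Worth noting for the ring as a whole: at the transition state, C1-C6 is further along than C1-O4, and O4-H4 and C1-O4 are about equally far along at the transition state. On average the four forming and breaking bonds stand at 49% of their change in bond order at the transition state. As to where the saddle point lies between the two sides, the blind forecast that the transition state would be central holds: this is a central transition state.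

Energies to close. The two sides differ by a reaction energy of -6.0 kcal/mol. The back reaction has a reverse barrier above the separate products that comes to 73.8 kcal/mol. In the forward direction the calculation gives a barrier of 67.9 kcal/mol above the separate reactants. Against that number, the blind forecast of 66.0 kcal/mol for the barrier lies 1.9 kcal/mol under the calculated value and counts as a hit. A second calculation, at the more reliable ωB97M-V/def2-TZVP//B3LYP-D3(BJ)/def2-SVP and with each molecule at its lowest located minimum, gives this step a forward barrier of 76.5 kcal/mol.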